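Read the groups off `N[CH-:4]/[NH+:6]=[CH:9]/[CH2:1][CH3:3]>>N[CH:4]([NH:6][CH:9]=[CH2:1])[CH3:3]`: an amino group sits on C4, and an ethyl group, C1 with its methyl carbon C3, sits on C9. The bonds that change in this step: a carbon-carbon bond forms, a carbon-carbon bond breaks, a carbon-carbon single bond becomes a double bond and a carbon-nitrogen double bond becomes a single bond; the members of its class, steps that start from one molecule, drawn from a public data set and recomputed here, share this pattern. For the class it counts which bonds change and which of them share an atom, nothing else in the molecule; no member has more than 9 non-hydrogen atoms.

What is the reactant, then? You have one open chain with two formal charges in it. C4 bears the amino group, one hydrogen and the minus charge. Its neighbour N6 bears one hydrogen and the plus charge, and N6 is double-bonded to C9. C9 holds one hydrogen and the methylene carbon C1, and C3 is the methyl end beyond C1. Now trace the heavy atoms from C4 through N6, C9 and C1 to C3. Where do the reacting atoms stand? C4 and C3 stand at the two ends of that run. The new bond C4-C3 forms, C3-C1 breaks, and C9-C1 rises to a double bond. And what do you get? In the product the formal charges are gone. C4 now bears the methyl carbon C3 beside its amino group, its hydrogen and N6, and C1 is a methylene end doubly bonded to C9.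

In this class one molecule passes through the saddle point; level, geometries and harmonic frequencies: B3LYP-D3(BJ)/def2-SVP, gas phase; both barriers count from the minimum at the reactant end of the path. Zero-point energy is what a molecule's vibrations keep at absolute zero; a barrier takes in its change from starting point to saddle point. This step's barrier goes from 53.7 kcal/mol in electronic energy to 52.0 kcal/mol with zero-point energy: by -1.7 kcal/mol. Counted over 35 of the class's steps, the correction has a median of -2.0 kcal/mol; the middle four fifths reach from -2.3 kcal/mol to -0.6 kcal/mol; the step told here lies inside that range. To estimate a further step of this class, take 2.0 kcal/mol off its electronic barrier and expect to be within 1.4 kcal/mol, as for at least four in five counted steps. Here: 53.7 kcal/mol less 2.0 kcal/mol leaves 51.7 kcal/mol, against 52.0 kcal/mol computed: 0.3 kcal/mol apart, inside the margin.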